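On seeing `C=C(C)N(O)NN` go to `CC(C)(N=O)NN`, the forecaster pictured a hydrogen crossing from oxygen to carbon while a nitrogen slides from nitrogen to carbon. The forecaster reasoned that the hydrogen would have to travel through an awkward ring to reach the methylene end. It reasoned that a heavy-atom shift and a hydrogen transfer in the same step should each find a geometry that suits neither. Overlap between the hydroxyl hydrogen and the methylene carbon was expected to be poor, and the barrier was expected to be high on that ground. For the hydrogen in flight, the forecaster thought that the bond to carbon would be partly made and that the bond to oxygen would be clearly stretched. The forecaster assumed that the nitrogen shift and the hydrogen would both stand roughly midway. The forecaster concluded that the transition state should sit in the middle of the path.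

Now the structures themselves, with labels: `C[C:5](=[CH2:8])[N:6]([OH:2])[NH:7]N>>C[C:5]([CH3:8])([N:6]=[O:2])[NH:7]N`. H2 sits on O2 in the starting material and on C8 in the product; O2-H2 breaks and C8-H2 forms. N7 carries the terminal amino group along with it; N6-N7 breaks and N7-C5 forms. N6-O2 rises to a double bond, and C5-C8 drops to a single bond. The reacting atoms form a ring of six atoms at the transition state.

What does the hydrogen look like at the saddle point? The optimised structure has C8-H2 measuring 1.70 Å at the transition state, against C8-H2 measuring 1.10 Å at the product end of the path. The blind forecast of 1.38 Å for C8-H2 at the transition state was 0.32 Å too short. On the oxygen side the starting point is O2-H2 measuring 0.98 Å at the reactant end of the path, and the saddle point has O2-H2 measuring 1.07 Å at the transition state. For this bond, the forecast of 1.28 Å for O2-H2 was 0.21 Å too long.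

The nitrogen shift comes next. The bridge from N7 shows N7-C5 measuring 1.63 Å and N6-N7 measuring 1.63 Å. The vibration that carries the molecule over the top has a single imaginary frequency of 612i cm-1. Within that motion, C8-H2 makes up 64% of the stretching of the four forming and breaking bonds in the imaginary mode, and O2-H2 makes up 19% of the stretching of the four forming and breaking bonds in the imaginary mode.

Lengths tell only part of how far each bond has come. A word on terms: by bond order is meant the Wiberg bond order in the IAO basis, by charge the IAO charge, at B3LYP-D3(BJ)/def2-SVP. On the heavy-atom side, N7-C5 has covered 64% of the way to its product bond order at the transition state, while N6-N7 has covered 31% of the way to its product bond order. For the hydrogen, C8-H2 has covered 23% of the way to its product bond order, and O2-H2 has covered 26% of the way to its product bond order. As for the sequence, along the path O2-H2 and C8-H2 change together, and along the path N6-N7 lags behind N7-C5. Over the whole set, the four forming and breaking bonds have made 36% of their change in bond order on average at the transition state. As to where the saddle point lies, the blind forecast that the transition state would be central does not hold: this is an early transition state.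

The methylene carbon is worth a look as well. The calculation finds a charge of -0.38 e on C8 at the reactant end of the path and a charge of -0.62 e on C8 at the transition state. Its neighbour has a charge of 0.11 e on C5 at the reactant end of the path and a charge of 0.22 e on C5 at the transition state.

That leaves the energies. Throughout, energies are given in electronic energy at ωB97M-V/def2-TZVP//B3LYP-D3(BJ)/def2-SVP in the gas phase, unless something else is named, and a barrier is counted from the minimum at the reactant end of the path. From end to end the step has a reaction energy in electronic energy between the minima at the two ends of the path at ωB97M-V/def2-TZVP//B3LYP-D3(BJ)/def2-SVP in the gas phase that comes to -11.6 kcal/mol. Other functionals were tried on the same geometries, and one of them gives a barrier of 57.8 kcal/mol in electronic energy above the minimum at the reactant end of the path at M06-2X/def2-TZVP//B3LYP-D3(BJ)/def2-SVP in the gas phase. The reference method arrives at a barrier of 56.6 kcal/mol in electronic energy above the minimum at the reactant end of the path at ωB97M-V/def2-TZVP//B3LYP-D3(BJ)/def2-SVP in the gas phase. The blind forecast of 48.0 kcal/mol for the barrier in electronic energy above the minimum at the reactant end of the path at ωB97M-V/def2-TZVP//B3LYP-D3(BJ)/def2-SVP in the gas phase was 8.6 kcal/mol too low.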